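`C[C@H]1[C@H](C=O)[C@@H:1]2[C:6](=O)[O:8][C@H:5]1[CH:4]=[CH:3]2>>O=[C:6]=[O:8].C[C@H]1[C@H](C=O)[CH:1]=[CH:3][CH:4]=[CH:5]1`

`COB(OC)[C@@H]1[C@@H](C)[C@H:5]2[CH:4]=[CH:3][C@@H:1]1[C:6](=O)[O:8]2>>O=[C:6]=[O:8].COB(OC)[C@@H]1[C@@H](C)[CH:5]=[CH:4][CH:3]=[CH:1]1`

The pair shown is made of two reactions of a single class: each time, from left to right as drawn, a retro-Diels-Alder loss of carbon dioxide from the bicyclic adduct of a 2-pyrone and an alkene.

One group is all that separates the two structures: where the formyl member has a formyl group on the ring, the dimethoxyboryl member has a dimethoxyboryl group. The atom joining that group to the ring is carbon in the formyl member and boron in the dimethoxyboryl member.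

The left-hand side of each reaction is one bicyclic lactone, a six-membered carbon ring with a two-atom ester bridge across it. In that bridge, the carbonyl carbon C6 is bonded to C1 and the oxygen O8 is bonded to C5. The ring alkene is C3 and C4, with C3 joined to C1 and C4 joined to C5.

The right-hand side of each reaction is two molecules: carbon dioxide and a substituted cyclohexadiene. In both reactions, C1-C6 breaks and C5-O8 breaks. C6 and O8 are now part of carbon dioxide, and O8-C6 rises to a double bond. In the six-membered ring, C1-C3 rises to a double bond, C4-C5 rises to a double bond, and C3-C4 drops to a single bond.

The changed group stands on a ring carbon next to C1, in both members and on both sides of the arrow. It is on none of the atoms whose bonds change. On the left-hand side its neighbour C1 carries C6; on the right-hand side that neighbour C1 is one end of the diene.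

The same structures, those optimised at B3LYP-D3(BJ)/def2-SVP, are used at both levels; a reaction energy is, for both members, the difference between the separate, relaxed molecules of the two sides, left-hand side subtracted from right-hand side; only the level changes; the reaction energies stay electronic and in the gas phase; two reaction energies within 1.0 kcal/mol of each other are too close to call; otherwise the more negative one is named as the lower.

At B3LYP-D3(BJ)/def2-SVP, -3.7 kcal/mol is computed as the reaction energy of the formyl member, -1.6 kcal/mol as that of the dimethoxyboryl member; the difference comes to 2.1 kcal/mol, and the lower value belongs to the formyl member.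

The formyl member has a reaction energy of -10.3 kcal/mol at B3LYP-D3(BJ)/def2-TZVP, the dimethoxyboryl member one of -8.3 kcal/mol; the formyl member's reaction energy is the lower of the two, by 2.0 kcal/mol.

The difference, the dimethoxyboryl member's reaction energy less the formyl member's, is what a formal exchange would cost or give: the dimethoxyboryl member's reaction forwards together with the formyl member's backwards.

The formyl member's reaction energy shifts by -6.6 kcal/mol between B3LYP-D3(BJ)/def2-SVP and B3LYP-D3(BJ)/def2-TZVP; the dimethoxyboryl member's shifts by -6.7 kcal/mol; the difference reads +2.1 kcal/mol at B3LYP-D3(BJ)/def2-SVP and +2.0 kcal/mol at B3LYP-D3(BJ)/def2-TZVP and so changes by 0.1 kcal/mol.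

From 117 reactions of this class 115 pairs were formed and counted: by size, reaction energies shift by 6.5 kcal/mol in the median and differences change by 0.2 kcal/mol; eight in ten differences change by no more than 0.5 kcal/mol; a lower member can be named at B3LYP-D3(BJ)/def2-SVP in 53 pairs: at B3LYP-D3(BJ)/def2-TZVP the same member is lower in 50, the other in none, and the call is too close in 3; this pair was itself counted for the class.

If a further pair from the class is to be judged, the difference at B3LYP-D3(BJ)/def2-SVP serves as the estimate at B3LYP-D3(BJ)/def2-TZVP, to within 0.5 kcal/mol eight times out of ten; the lower member stays the lower in 50 of 53 pairs that can be ranked; single reaction energies are shifted at least twice as much, 6.5 kcal/mol against 0.2 kcal/mol in the median; the 0.5 kcal/mol reflects how the differences scatter, not how accurate either level is.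

Held against that rule, this pair's difference changes by 0.1 kcal/mol, within the rule's 0.5 kcal/mol; the formyl member stays the lower member, at B3LYP-D3(BJ)/def2-SVP and at B3LYP-D3(BJ)/def2-TZVP.

How often such an estimate holds was counted on some computed cases of the class; for further cases it may hold less often.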